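`CC1(C)C[C@H:7]2[CH:3]=[CH:9][C@@H:6]1[C:2](=O)[O:8]2`

I start at the atoms that will react. C6 and C7 are the two bridgeheads. Three bridges of two atoms each join them. One bridge is the ester group: its carbon C2 sits on C6, and its ring oxygen O8 sits on C7. A second bridge is the double bond between C3 and C9, with C3 on C7 and C9 on C6. The third bridge holds a methylene group on C7 and the carbon with the two methyl groups on C6.

I write the step down now: `CC1(C)C[C@H:7]2[CH:3]=[CH:9][C@@H:6]1[C:2](=O)[O:8]2>>O=[C:2]=[O:8].CC1(C)C[CH:7]=[CH:3][CH:9]=[CH:6]1`. The step drawn here, read from left to right, is a retro-Diels-Alder loss of carbon dioxide from the bicyclic adduct of a 2-pyrone and an alkene.

I read the changes off the drawing. Two bonds break: C6-C2 and C7-O8. C2 and O8 leave as part of carbon dioxide, and O8-C2 rises to a double bond. C9-C3 drops to a single bond. C3-C7 and C6-C9 each rise to a double bond. The remaining ring holds C7, C3, C9 and C6 as a conjugated diene.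

I take up a blind forecast next, made from the structures alone. The forecaster reasoned that nothing would form that needed a second stage. So one continuous motion through a single transition state should carry the step. The forecaster judged C7-O8 to be the weaker of the two breaking bonds. It reasoned that negative character on O8 would spread over both oxygens of the carboxyl unit. It reasoned that positive character on C7 would spread into the neighbouring double bond. The forecaster thought that breaking C6-C2 first would place acylium character on C2. That should be less comfortable. So C7-O8 should run ahead and C6-C2 should lag. The forecaster argued that both bonds would have to lengthen substantially to reach the transition state. So the transition state should sit in the middle of the path. The forecaster expected a barrier well below that of simple bond homolysis.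

Now I follow the path. Unless the sentence names something else, read every energy as electronic energy at B3LYP-D3(BJ)/def2-SVP in the gas phase and every barrier as measured from the minimum at the reactant end of the path. By bond order is meant the Wiberg bond order in the IAO basis, by charge the IAO charge.

I watch C6-C2 and C7-O8. Once 4% of the stretch of the path in which the bonds change lies behind, the electronic energy at B3LYP-D3(BJ)/def2-SVP in the gas phase has come to 8.2 kcal/mol above the minimum at the reactant end of the path; C6-C2 measures 1.53 Å (bond order 0.92), C7-O8 measures 1.65 Å (0.80).

How many stages does the path have? The blind forecast that the path would run in one stage holds: the path has a single stage.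

Where does the transition state lie? 51% of the stretch of the path in which the bonds change lies before the transition state.

I look at C6-C2 and C7-O8 again there. Once 51% of the stretch of the path in which the bonds change lies behind, the electronic energy at B3LYP-D3(BJ)/def2-SVP in the gas phase has come to 31.4 kcal/mol above the minimum at the reactant end of the path; C6-C2 measures 1.77 Å (bond order 0.61), C7-O8 measures 2.21 Å (0.26).

How far have the bonds come at that point? The blind forecast that the transition state would be central holds: judged by how far the bond changes have come at the transition state, 54% on average (under 40% early, over 60% late), the transition state is central; the per cent of the stretch says where it lies on the way, which is another measure.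

Do C6-C2 and C7-O8 change together or one after the other? The blind forecast that C7-O8 would change before C6-C2 along the path holds: along the path C6-C2 lags behind C7-O8.

I pin that down bond by bond. C7-O8 is half changed at 38% of the stretch of the path in which the bonds change, and C6-C2 is half changed at 60% of that stretch.

How high is the top? The climb comes out as a 38.1 kcal/mol barrier in electronic energy above the minimum at the reactant end of the path at ωB97M-V/def2-TZVP//B3LYP-D3(BJ)/def2-SVP in the gas phase. The path's own profile has a 31.4 kcal/mol barrier in electronic energy above the minimum at the reactant end of the path at B3LYP-D3(BJ)/def2-SVP in the gas phase. The blind forecast of 32.0 kcal/mol for the barrier in electronic energy above the minimum at the reactant end of the path at B3LYP-D3(BJ)/def2-SVP in the gas phase turned out 0.6 kcal/mol too high, which counts as a hit.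

The point at 51% of the stretch of the path in which the bonds change is not the path's end: its energy stands 39.1 kcal/mol above the minimum at the product end of the path. The step as a whole has a -7.7 kcal/mol reaction energy in electronic energy between the minima at the two ends of the path at B3LYP-D3(BJ)/def2-SVP in the gas phase.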